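What can be read off the drawings before any energy is asked for? In `O=C1C=CC(=O)[CH:6]=[C:10]1F` the reacting carbons C6 and C10 are neighbours in a six-membered ring, each of them sits next to a ring carbonyl group, and C10 carries the fluorine while C6 carries a hydrogen. In `C[C:9](=[O:3])[O:4][OH:7]` the oxygen O7 bears H7 and is tied through O4 to the carbonyl carbon C9, whose double-bonded oxygen is O3. The products are `O=C1C=CC(=O)[C@@:10]2(F)[O:7][C@@H:6]12` and `C[C:9](=[O:4])[OH:3]`. For that, C10-O7 forms and C6-O7 forms, O7-O4 breaks, O7-H7 breaks and H7-O3 forms. C10-C6 and C9-O3 drop to single bonds, and C9-O4 rises to a double bond.

How hard should this be? The forecaster reasoned that the peracid oxygen acts as an electrophile, so that the rate should depend on how readily the double bond gives up electron density. It argued that the two carbonyl groups and the fluorine would pull density away, and it expected the fluorine lone pairs to give back only a part. The barrier was therefore expected toward the upper end for oxygen transfers of this kind. For the energy balance the forecaster reasoned that a weak peroxide bond would be traded for two strong carbon-oxygen bonds. Against that it expected a cost from lost conjugation, from the three-membered ring and from fluorine on a ring carbon, with a clearly negative balance remaining.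

Before a number means anything, its convention has to be known: the level is ωB97M-V/def2-TZVP//B3LYP-D3(BJ)/def2-SVP in the gas phase and the energies are given in electronic energy, unless something else is named; a barrier is counted from the separated molecules. With that fixed, the saddle point stands at a 30.4 kcal/mol barrier in electronic energy above the separated molecules at ωB97M-V/def2-TZVP//B3LYP-D3(BJ)/def2-SVP in the gas phase. On the height, the blind forecast of 29.0 kcal/mol for the barrier in electronic energy above the separated molecules at ωB97M-V/def2-TZVP//B3LYP-D3(BJ)/def2-SVP in the gas phase lies 1.4 kcal/mol under the calculated value and counts as a hit. The two sides of the equation are linked by a reaction energy in electronic energy between the separate, relaxed molecules of the two sides at ωB97M-V/def2-TZVP//B3LYP-D3(BJ)/def2-SVP in the gas phase that comes to -46.3 kcal/mol. The blind forecast of -45.0 kcal/mol for the reaction energy in electronic energy between the separate, relaxed molecules of the two sides at ωB97M-V/def2-TZVP//B3LYP-D3(BJ)/def2-SVP in the gas phase lies 1.3 kcal/mol over the calculated value and counts as a hit.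

From where else can the count start? The two molecules form a complex, and from there the calculation finds a 37.4 kcal/mol barrier in electronic energy above the complex of the two partners at ωB97M-V/def2-TZVP//B3LYP-D3(BJ)/def2-SVP in the gas phase. At the level of the geometry itself, counted from the complex of the two partners the barrier in electronic energy at B3LYP-D3(BJ)/def2-SVP in the gas phase is 10.7 kcal/mol higher than counted from the separated molecules. One caution: in a basis of this size each partner borrows the other's basis functions once the two are close, which lowers the complex and the transition state by a few kcal/mol against the separated molecules (basis-set superposition).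

What do the same geometries yield with other functionals? Side by side, with the saddle point and the minima on both sides kept as optimised at B3LYP-D3(BJ)/def2-SVP, the barrier in electronic energy above the separated molecules in the gas phase comes to 17.3 kcal/mol at B3LYP-D3(BJ)/def2-SVP, 34.6 kcal/mol at M06-2X/def2-TZVP, 23.7 kcal/mol at PBE0-D3(BJ)/def2-TZVP, 28.2 kcal/mol at ωB97X-D/6-311+G(d,p) and 30.4 kcal/mol at ωB97M-V/def2-TZVP. Stated as shifts, set against B3LYP-D3(BJ)/def2-SVP, PBE0-D3(BJ)/def2-TZVP//B3LYP-D3(BJ)/def2-SVP raises the barrier, counted from the separated molecules, by 6.4 kcal/mol, both in electronic energy in the gas phase. Next, set against B3LYP-D3(BJ)/def2-SVP, ωB97X-D/6-311+G(d,p)//B3LYP-D3(BJ)/def2-SVP raises the barrier, counted from the separated molecules, by 10.9 kcal/mol, both in electronic energy in the gas phase. Finally, set against B3LYP-D3(BJ)/def2-SVP, M06-2X/def2-TZVP//B3LYP-D3(BJ)/def2-SVP raises the barrier, counted from the separated molecules, by 17.3 kcal/mol, both in electronic energy in the gas phase.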